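Which bonds are new and which are gone between the labelled atoms in the step `O=[C:2]=[CH2:4].CS[C:3]#[C:8]C>>CS[C:3]1=[C:8](C)[C:2](=O)[CH2:4]1`?

C3 of the alkyne carries a methylthio group, bound through sulfur, and C8 carries a methyl group; in the ketene, C2 carries the oxygen and C4 is a methylene end with two hydrogens.

As drawn, from left to right, this step is a [2+2] cycloaddition of a ketene with an alkyne to a cyclobutenone.

The left side holds two molecules: the ketene, with C2 doubly bonded to its oxygen and to C4, and the alkyne, with C3 and C8 triply bonded. The right side holds one molecule, the cyclobutenone, whose four-membered ring consists of C3, C8, C2 and C4. Two bonds are new there: C4-C3 joins the methylene end to the sulfur-bearing carbon, and C2-C8 joins the oxygen-bearing carbon to the methyl-bearing one. Of the bonds drawn on the left, none is gone. C4-C2 drops to a single bond, and C8-C3, triple on the left, is the ring's double bond on the right.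

A reaction energy is the difference between the separate, relaxed molecules of the two sides; the two levels differ in how the energy is computed, not in the structures: the geometries are those of B3LYP-D3(BJ)/def2-SVP; all energies are electronic energies in the gas phase. For this step the calculation gives a reaction energy of -40.2 kcal/mol at B3LYP/def2-SVP and of -46.1 kcal/mol at B3LYP-D3(BJ)/def2-SVP: the reaction energy shifts by -5.9 kcal/mol. Over 76 counted steps of this class, the same change of level shifts the reaction energy by -5.5 kcal/mol in the median, by -7.5 kcal/mol to -4.1 kcal/mol in eight of ten; among those counted, this step lies inside that span. For a further step in this class, its reaction energy at B3LYP/def2-SVP less 5.5 kcal/mol stands for the one at B3LYP-D3(BJ)/def2-SVP, give or take 2.0 kcal/mol, as far as that span reaches from the median; the margin is on the shift between the two levels alone, not on how accurate either level is. For this step the rule yields -40.2 kcal/mol less 5.5 kcal/mol, that is -45.7 kcal/mol, against -46.1 kcal/mol at B3LYP-D3(BJ)/def2-SVP, 0.4 kcal/mol away, inside the margin.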